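As drawn, the reactant `C/[CH:8]=[CH:5]/[CH2:4][O:9]/[CH:6]=[CH:3]/c1ccoc1` is an allyl vinyl ether. The ether oxygen O9 is bonded on one side to the methylene carbon C4 and on the other to the vinyl carbon C6. C6 is doubly bonded to C3, and C3 carries a furan ring attached through a ring carbon next to none of the ring's oxygen bonds. On the allyl side, C4 is joined to C5, C5 is doubly bonded to C8, and C8 carries a methyl group. The product `C[C@@H:8]([CH:5]=[CH2:4])[C@@H:3](c1ccoc1)[CH:6]=[O:9]` is an aldehyde in which C3 and C8 are both stereocentres.

Comparing the two drawings gives the bonds that change. C3-C8 forms. O9-C4 breaks. C6-O9 rises to a double bond, and C4-C5 rises to a double bond. C3-C6 drops to a single bond, and C5-C8 drops to a single bond. The reacting atoms form a ring of six atoms at the transition state, and its shape is a chair.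

What would one expect from these structures alone? The forecaster reasoned that the shift would pass through one cyclic transition state, with no intermediate expected on the way. The forecaster argued that the carbon-oxygen bond should already be lengthened while the carbon-carbon bond was still weak at its transition-state distance, so the cleavage was expected to come ahead of the bond formation. The forecaster judged that breaking and making would both be partly done at the top, so the transition state should lie around the middle of the path. The forecaster thought that the furan ring could delocalise charge building at C3 and that the chair would suit the substituents, so a moderate barrier for a thermal pericyclic step was expected.

Two conventions are needed to follow the path. For the bonds, bond orders are Wiberg bond orders in the IAO basis and charges are IAO charges. For the energies, unless something else is named, an energy here is an electronic energy at B3LYP-D3(BJ)/def2-SVP in the gas phase, and a barrier is counted from the minimum at the reactant end of the path.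

The place to look at on the way from the reactant end is the top of the profile, with attention to the two ends of the six-atom ring: 40% into the stretch of the path in which the bonds change, the electronic energy at B3LYP-D3(BJ)/def2-SVP in the gas phase stands at 23.4 kcal/mol above the minimum at the reactant end of the path; C3-C8 is 2.46 Å long (bond order 0.26), O9-C4 is 2.05 Å long (0.33). On location, the blind forecast that the transition state would be central holds: judged by how far the bond changes have come, the transition state is central. The climb comes out as a 23.4 kcal/mol barrier in electronic energy above the minimum at the reactant end of the path at B3LYP-D3(BJ)/def2-SVP in the gas phase. A single-point energy on the same geometries yields a 29.7 kcal/mol barrier in electronic energy above the minimum at the reactant end of the path at ωB97M-V/def2-TZVP//B3LYP-D3(BJ)/def2-SVP in the gas phase. As to its height, the blind forecast of 27.0 kcal/mol for the barrier in electronic energy above the minimum at the reactant end of the path at B3LYP-D3(BJ)/def2-SVP in the gas phase lies 3.6 kcal/mol over the calculated value.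

Which of the two ends of the ring changes ahead of the other? The blind forecast that O9-C4 would change before C3-C8 along the path holds: along the path O9-C4 changes before C3-C8. Concerning the profile as a whole, the forecast that the path would run in one stage holds: the path has a single stage.

What remains is the product end of the stretch, where the same two atom pairs are to be inspected again: 99% into the stretch of the path in which the bonds change, the electronic energy at B3LYP-D3(BJ)/def2-SVP in the gas phase stands at 0.1 kcal/mol below the minimum at the reactant end of the path; C3-C8 is 1.67 Å long (bond order 0.87), O9-C4 is 2.58 Å long (0.02).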